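The reactant is an open chain in which an oxime-type oxygen links a methylene imine unit to a vinyl carbon that also carries an amino group and a terminal methylene group. The product keeps the same carbon skeleton but is drawn as an N-oxide of the imine, with formal charges on nitrogen and oxygen: `C=[C:8](N)[O:6][N:7]=[CH2:4]>>C=[C:8](N)[N+:7]([O-:6])=[CH2:4]`. As drawn, C8-N7 forms and C8-O6 breaks, so the aminovinyl group passes from oxygen to the adjacent nitrogen.

In e, and in the order reactant end of the path, transition state, product end, the labelled atoms bear these IAO charges, at B3LYP-D3(BJ)/def2-SVP: N7 -0.09, 0.06, 0.28; C8 0.32, 0.32, 0.20; O6 -0.23, -0.42, -0.50; C4 -0.14, -0.20, -0.25. O6 is the oxygen that bridges the aminovinyl carbon and the imine nitrogen in the reactant and stands as the formally negative oxide oxygen in the product; among the labelled atoms O6 has become more negative by 0.19 e on the way to the transition state, more than any other. N7 is the imine nitrogen, bonded to O6 on one side and doubly bonded to the methylene carbon C4 on the other, and it is drawn with a formal positive charge in the product; on the way to the transition state N7 has become more positive by 0.15 e: the largest such shift among the labelled atoms. For the four labelled atoms, the migrating terminus C8 and the three-atom chain from O6 to C4, the computed picture is that by the transition state about half of the shift in charge on the labelled atoms has taken place.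

Bond by bond, the Wiberg order (IAO basis, at B3LYP-D3(BJ)/def2-SVP) at these three places: C8-N7 0.01, 0.47, 0.92; C8-O6 0.99, 0.40, 0.06; C4-N7 1.91, 1.76, 1.57. The bonds C8-N7 and C8-O6 share the atom C8, the vinyl carbon bearing the amino group, and their other ends are directly bonded to one another. The synchronicity at the transition state is 0.89: it is counted only over the bonds that form or break (C8-N7 and C8-O6), not over those that only change their order, and 1 would mean that all of them have gone through the same share of their change in bond order. The motion of C8 between the oxygen and the nitrogen is also what the vibrational analysis describes: the transition state has a single imaginary frequency of 739i cm-1; of the stretching of the two forming and breaking bonds in that mode C8-O6 makes up the largest share, 66%. The methylene imine bond C4-N7 is drawn double on both sides of the equation, and what the calculation shows of it is confined to its row among the Wiberg orders. For the transfer of the aminovinyl group from O6 to N7, the calculation gives a 62.4 kcal/mol barrier in electronic energy above the minimum at the reactant end of the path at ωB97M-V/def2-TZVP//B3LYP-D3(BJ)/def2-SVP in the gas phase.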